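The first thought on seeing the two molecules would be of a poor electronic match between them. The drawing is `COC(=O)[CH:6]=[N+:8]=[N-:7].Clc1ccc(C[C:9]#[CH:2])cc1>>COC(=O)[C@H:6]1[N:8]=[N:7][CH:2]=[C:9]1Cc1ccc(Cl)cc1`. As drawn, from left to right, this step is a 1,3-dipolar cycloaddition of a diazo compound to an alkyne. Partner A is `COC(=O)[CH:6]=[N+:8]=[N-:7]`, which bears C6, N7 and N8, and partner B is `[CH:2]#[C:9]Cc1ccc(Cl)cc1`, which bears C2 and C9.

Which atoms meet? C6 carries the ester group and one hydrogen. It is joined to N8, and N8 is joined to the terminal N7. In partner B, C9 carries a methylene group bonded to a chlorophenyl ring, and C2 is the terminal alkyne carbon with its hydrogen. Two bonds form, C6-C9 and N7-C2, and a ring of five atoms closes. C6-N8 drops to a single bond. In the drawn ring, N8 and N7 are joined by a double bond, as are C9 and C2, while C6 keeps the ester group and C9 keeps the methylene group.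

How hard should the step be? The forecaster reasoned that the ester group on C6 would lower the dipole's highest occupied orbital and leave it a modest nucleophile. It thought the benzylic group on the alkyne would donate only weakly, so the match with the dipole would be poor. The forecaster expected the short and stiff triple bond to bend substantially at the transition state. It concluded that both points would push the barrier up.

What should the transition state look like? The forecaster expected C6-C9 to be the shorter of the two forming bonds because it would grow from the nucleophilic dipole carbon; N7-C2 would be the longer one. The forecaster reasoned that both distances would stay well above final bond lengths with the alkyne only partly bent. It concluded that the transition state should be early in a strongly exergonic reaction.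

Now the saddle point itself, which has a single imaginary frequency of 499i cm-1. The optimised structure has C6-C9 at 2.24 Å at the transition state. The forecast of 2.20 Å for C6-C9 is 0.04 Å shorter than the calculated value and counts as a hit. At the other new bond, the structure has N7-C2 at 2.21 Å. The forecast of 2.42 Å for N7-C2 is 0.21 Å longer than the calculated value. The closed ring carries C6-C9 at 1.50 Å at the product end of the path and N7-C2 at 1.42 Å. In the motion across the saddle point, C6-C9 makes up 59% of the stretching of the two forming bonds in the imaginary mode, and N7-C2 makes up 41% of the stretching of the two forming bonds in the imaginary mode.

Next comes the bonding at the saddle point. Bond orders are Wiberg bond orders in the IAO basis and charges are IAO charges, at B3LYP-D3(BJ)/def2-SVP. The new bonds carry a bond order of 0.31 for C6-C9 at the transition state and a bond order of 0.31 for N7-C2. The bonds within the partners carry a bond order of 1.25 for C6-N8, a bond order of 2.52 for C9-C2 and a bond order of 2.30 for N8-N7. C6-C9 has covered 31% of the way to its product bond order, and N7-C2 has covered 28% of the way to its product bond order. On average the two forming bonds stand at 29% of their change in bond order. The blind forecast that the transition state would be early holds: this is an early transition state.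

Which way does charge travel between the two molecules? Partner A has given up 0.05 e of charge at the transition state, and partner B has taken up 0.05 e of charge at the transition state. At the dipole carbon the calculation sets C6 with a charge of -0.28 e at the reactant end of the path beside C6 with a charge of -0.18 e at the transition state. For the terminal alkyne carbon, the same two points of the path give C2 with a charge of -0.25 e at the reactant end of the path and C2 with a charge of -0.25 e at the transition state.

What does it cost to bring the partners to that point? Here the level is ωB97M-V/def2-TZVP//B3LYP-D3(BJ)/def2-SVP in the gas phase, energies are told in free energy (harmonic, 1 atm) and a barrier is measured from the separated molecules, save where something else is named. Which pair of frontier orbitals lies closer? The gap from the HOMO of partner B to the LUMO of partner A at B3LYP-D3(BJ)/def2-SVP, 4.6 eV, is smaller than the gap from the HOMO of partner A to the LUMO of partner B at B3LYP-D3(BJ)/def2-SVP, 6.1 eV.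

And what is the price of deforming each molecule? The electronic distortion energy of partner A at B3LYP-D3(BJ)/def2-SVP in the gas phase, 21.9 kcal/mol, is larger than that of partner B, 11.9 kcal/mol. The 21.9 kcal/mol of electronic energy to distort partner A, the 11.9 kcal/mol of electronic energy to distort partner B and the electronic interaction energy of -21.0 kcal/mol between them add up to the barrier of 12.8 kcal/mol in electronic energy above the separated molecules at B3LYP-D3(BJ)/def2-SVP in the gas phase.

The last question is the height of the climb in free energy. With the saddle point and the minima on both sides kept as optimised at B3LYP-D3(BJ)/def2-SVP, the barrier in free energy (harmonic, 1 atm) above the separated molecules in the gas phase comes to 27.4 kcal/mol at B3LYP-D3(BJ)/def2-SVP, 37.1 kcal/mol at B3LYP/6-31G(d), 31.7 kcal/mol at M06-2X/6-311+G(d,p), 30.7 kcal/mol at ωB97X-D/def2-SVP and 32.3 kcal/mol at ωB97M-V/def2-TZVP. The blind forecast of 26.0 kcal/mol for the barrier in free energy (harmonic, 1 atm) above the separated molecules at ωB97M-V/def2-TZVP//B3LYP-D3(BJ)/def2-SVP in the gas phase lies 6.3 kcal/mol under the calculated value.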